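The two reactions share one partner, `NC=O`, and differ in the other: `CCNC` in the hydrogen member, `CCN(C)N` in the amino member. Written with labels, the hydrogen member is `C[NH:3][CH2:9]C.N[CH:5]=[O:4]>>C[NH:3][CH:5](N)[O:4][CH2:9]C` and the amino member is `C[N:3](N)[CH2:9]C.N[CH:5]=[O:4]>>C[N:3](N)[CH:5](N)[O:4][CH2:9]C`. In both reactants N3 carries a methyl group and the ethyl group whose methylene carbon is C9. C5 is the carbonyl carbon, bonded to O4 and to an amino group of its own. In the product N3 is bonded to C5 and C9 is bonded to O4. Between reactant and product N3-C5 forms, C9-O4 forms and C9-N3 breaks, while C5-O4 drops to a single bond. At the saddle point the reacting atoms N3, C5, O4 and C9 form a ring of four atoms. The varied group sits directly on N3, an atom that takes part in one new bond and in the bond that breaks.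

The forecaster reasoned that a lone pair on the neighbouring nitrogen would push up the donating orbital of N3 and make it a keener nucleophile toward C5. It reasoned further that the amino group would reduce the basicity of N3, so that N3 should part with C9 more readily. The forecaster thought the breaking bond would be weaker and more polarizable in the amino member. Some loss of electron density at N3 was expected to count against this, but the forecaster judged that the two favourable effects should outweigh it. The forecaster expected the amino member to have the lower barrier, by a moderate gap.

On conventions: what follows is electronic energy at B3LYP-D3/TZVP in the gas phase wherever nothing else is named, with each barrier counted from the separate reactants, each as the data set optimised it on its own. The energies are the RGD1 data set's own, at B3LYP-D3/TZVP; the set assigned each saddle point to its reaction with a trained classifier and reports no path followed from any of them at a DFT level; bond orders and charges are ours, at B3LYP-D3(BJ)/def2-SVP on the data set's geometries. On which member comes out below: the blind forecast that the amino member would have the lower barrier holds: the barrier in electronic energy at B3LYP-D3/TZVP in the gas phase (above the separate reactants, each as the data set optimised it on its own) for the amino member, 64.7 kcal/mol, is lower than that for the hydrogen member, 70.9 kcal/mol. The barrier in electronic energy at B3LYP-D3/TZVP in the gas phase (above the separate reactants, each as the data set optimised it on its own) of the amino member lies 6.2 kcal/mol below that of the hydrogen member. As to the size of that difference, the blind forecast of 3.0 kcal/mol for the gap by which the amino member would lie below the other, both barriers taken in electronic energy at B3LYP-D3/TZVP in the gas phase (above the separate reactants, each as the data set optimised it on its own), came out 3.2 kcal/mol too small.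

The next thing to inspect is each transition state, and here by bond order is meant the Wiberg bond order in the IAO basis, by charge the IAO charge, at B3LYP-D3(BJ)/def2-SVP on the data set's geometries. The varied group stands on N3, and the bond to ask about at once is N3-C5. In the optimised structures N3-C5 at the transition state of the hydrogen member, 1.49 Å, is shorter than that bond at the transition state of the amino member, 1.54 Å. For the other new bond, C9-O4 at the transition state of the amino member, 2.13 Å, is shorter than that bond at the transition state of the hydrogen member, 2.17 Å. Within the hydrogen member N3-C5 is further along than C9-O4 at the transition state of the hydrogen member, and at the transition state of the hydrogen member, C9-N3 is further along than C9-O4. Also there, N3-C5 is further along than C9-N3 at the transition state of the hydrogen member. The amino member has its own ranking: at the transition state of the amino member, N3-C5 is further along than C9-O4, and at the transition state of the amino member, C9-N3 is further along than C9-O4. On the atom that bears the varied group, the charge on N3 at the transition state of the hydrogen member, -0.29 e, is more negative than that at the transition state of the amino member, -0.06 e. For the remaining quantities, the two members are about the same in the C9-N3 distance, the charge on C5, the charge on O4 and the charge on C9, all at the transition state. On the position of the saddle point, the transition state is late in both members. Between the two sides of each reaction, the reaction energy in electronic energy at B3LYP-D3/TZVP in the gas phase (between the molecules of the two sides, each as the data set optimised it on its own) for the hydrogen member, 7.3 kcal/mol, is higher than that for the amino member, 5.4 kcal/mol.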